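`C[C:1]#[N+:9][S-:6].CC(C)(C)[C:4]#[CH:8]>>CC(C)(C)[c:4]1[c:1](C)[n:9][s:6][cH:8]1`

`Clc1ccccc1[C:1]#[N+:9][S-:6].CC(C)(C)[C:4]#[CH:8]>>CC(C)(C)[c:4]1[c:1](-c2ccccc2Cl)[n:9][s:6][cH:8]1`

Each of the two reactions drawn here, read from left to right, is a 1,3-dipolar cycloaddition of a nitrile sulfide to an alkyne.

Same in both: the alkyne, a terminal one with a tert-butyl group on C4 and a hydrogen on C8, and the nitrile sulfide core, a chain of C1, N9 and S6 with formal plus on N9 and formal minus on S6. The labels mean the same atoms in both drawings. Note to self: C1 is triple-bonded to N9 in the dipole, and C4 is triple-bonded to C8 in the alkyne. C1-C4 forms and S6-C8 forms. Those are the two new bonds, and nothing is drawn as breaking. C1-N9 and C4-C8 stay in place as ring bonds of the product.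

The one thing that differs is the group on C1. In the methyl member it is a methyl group. In the 2-chlorophenyl member it is a benzene ring bound to C1 through one ring carbon, with chlorine on the adjacent ring carbon. Either way the group sits directly on a reacting atom: C1 is the atom that takes on the new bond to C4.

Each member gives a neutral isothiazole, a five-membered ring with one sulfur and one nitrogen. Going round the ring: S6, N9, C1, C4, C8, back to S6. So the varied group on C1 stands beside the tert-butyl group on C4, and C8 keeps its hydrogen.

A barrier means, for both members, the height above the separated molecules; at 1.0 kcal/mol or less a gap counts as too close to call; both kinds of energy are computed on one set of geometries, optimised at B3LYP-D3(BJ)/def2-SVP, with the harmonic frequencies from there; the barriers are given at B3LYP-D3(BJ)/def2-SVP, in the gas phase, all of them; a zero-point-corrected energy holds the electronic energy and the zero-point energy of the harmonic vibrations.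

The barriers in electronic energy are 12.2 kcal/mol for the methyl member and 11.4 kcal/mol for the 2-chlorophenyl member; with 0.8 kcal/mol between the two, the barriers are too close to call.

In the zero-point-corrected energy the calculation gives 13.1 kcal/mol for the methyl member and 11.9 kcal/mol for the 2-chlorophenyl member, a gap of 1.2 kcal/mol with the 2-chlorophenyl member as the lower.

The barriers move by +0.9 kcal/mol for the methyl member and by +0.5 kcal/mol for the 2-chlorophenyl member between electronic energy and the zero-point-corrected energy; the 2-chlorophenyl member's barrier less the methyl member's makes a gap of -0.8 kcal/mol before the change and of -1.2 kcal/mol after, a move of 0.4 kcal/mol.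

Taking the counted pairs of the class together, 312 pairs of 247 reactions, the same change of the kind of energy moves a barrier by 0.4 kcal/mol in the median and a pair's gap by 0.1 kcal/mol, sizes without sign; eight of ten gaps move by 0.3 kcal/mol or less; among the 99 pairs with a called gap in electronic energy the order is the same in the zero-point-corrected energy for 96, the other way round for none and too close to call for 3; this pair is among those counted.

When a further pair of the class is taken up, the estimate of the gap in the zero-point-corrected energy is the gap in electronic energy, to within 0.3 kcal/mol in eight cases of ten; the barriers themselves move at least twice as far: 0.4 kcal/mol in the median against 0.1 kcal/mol; how true the harmonic treatment is lies outside these numbers.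

Worked on this pair: a move of 0.4 kcal/mol, beyond the allowance of 0.3 kcal/mol; in electronic energy the two are too close to call; in the zero-point-corrected energy the 2-chlorophenyl member has the lower barrier.

How often such an estimate holds was counted on some computed cases of the class; for further cases it may hold less often.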